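`C/[N:6]=[N+:5](\C)[N-:2]C(=O)C(F)(F)F.[CH:9]#[CH:3]>>C[N:6]1[N:5](C)[N:2](C(=O)C(F)(F)F)[CH:3]=[CH:9]1`

`C/[N:6]=[N+:5](\C)[N-:2]c1ccccc1Cl.[CH:9]#[CH:3]>>C[N:6]1[N:5](C)[N:2](c2ccccc2Cl)[CH:3]=[CH:9]1`

Each of the two reactions drawn here, read from left to right, is a 1,3-dipolar cycloaddition of an azimine to an alkyne.

One thing differs between the two structures: the group on N2. In the trifluoroacetyl member, N2 is bonded to a carbonyl carbon, and that carbon carries a trifluoromethyl group. In the 2-chlorophenyl member, N2 is bonded to a carbon of a benzene ring, and chlorine stands on the neighbouring ring carbon. Everything else is shared. The azimine is an open chain of three nitrogens, N6, N5 and N2. N6 carries a methyl group and is double-bonded to N5; N5 carries a methyl group and the formal positive charge; N2 carries the formal negative charge. The partner in both reactions is ethyne, with C9 and C3 joined by a triple bond. Two bonds form: N6-C9 and N2-C3. N6-N5 drops to a single bond, and C9-C3 is drawn as a double bond in the product. No bond is drawn as breaking. The varied group sits directly on a reacting atom: N2 gains its bond to C3. Each product is a neutral ring of five atoms, N6, N5, N2, C3 and C9, and every substituent stays on its nitrogen.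

All barriers here are electronic energies from one level, B3LYP-D3(BJ)/def2-SVP; the geometries come from the gas phase for both media; the zero of both barriers is the separated molecules; at 1.0 kcal/mol or less a gap counts as too close to call.

The trifluoroacetyl member comes to a barrier of 6.5 kcal/mol in the gas phase, the 2-chlorophenyl member to one of 17.6 kcal/mol; the gap is 11.1 kcal/mol, and the lower barrier is the trifluoroacetyl member's.

The barriers in a conductor-like polarizable continuum model of toluene are 9.5 kcal/mol for the trifluoroacetyl member and 18.2 kcal/mol for the 2-chlorophenyl member: the two lie 8.7 kcal/mol apart, and the trifluoroacetyl member has the lower barrier.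

Between the gas phase and the conductor-like model of toluene the two barriers move by +3.0 kcal/mol (the trifluoroacetyl member) and +0.6 kcal/mol (the 2-chlorophenyl member); the gap, the 2-chlorophenyl member's barrier less the trifluoroacetyl member's, goes from +11.1 kcal/mol to +8.7 kcal/mol: a move of 2.4 kcal/mol.

With 532 pairs of 359 reactions of this class counted, a gap moves by 0.6 kcal/mol in the median where a barrier moves by 2.0 kcal/mol (sizes alone), and by 1.2 kcal/mol or less in eight pairs of ten; the order that is called in the gas phase, in 355 pairs, stands in the conductor-like model of toluene in 325, is turned round in 2 and is too close to call in 28; this pair is among those counted.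

If a further pair of this class is in question, take the gap in the gas phase as the estimate of the gap in the conductor-like model of toluene, usually to within 1.2 kcal/mol; the barriers themselves move at least twice as far: 2.0 kcal/mol in the median against 0.6 kcal/mol; how true the continuum model is lies outside these numbers.

With 2.4 kcal/mol, the move of this pair's gap lies beyond the allowance of 1.2 kcal/mol; the pair's order holds: the trifluoroacetyl member has the lower barrier in the gas phase and in the conductor-like model of toluene.

How often such an estimate holds was counted on some computed cases of the class; for further cases it may hold less often.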